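Trust nothing but the drawing to begin with: `COC[C:9](COC(C)=O)=[O+:1][BH3-:7]>>COC[C@@H:9](COC(C)=O)[O:1][BH2:7]`. Read the left side atom by atom. C9 is the carbonyl carbon, and it carries two arms. One is a methoxymethyl group, a methylene joined to an ether oxygen. The other is an acetoxymethyl group, a methylene joined to the oxygen of an acetate ester. Each neighbour of C9 is therefore a methylene bearing an oxygen. O1 is double-bonded to C9 and carries a formal positive charge. B7 is bonded to O1, carries a formal negative charge and holds three hydrogens, H7 among them.

Now the right side. The former H7 stands on C9, O1 is singly bonded to both C9 and B7, the formal charges are gone, and B7 keeps two hydrogens. C9 now holds four different groups, and the drawing fixes its configuration. Both arms appear unchanged.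

As drawn, from left to right, this step is a hydride shift from boron to carbon in the Lewis adduct of a borane and a carbonyl compound. As drawn, H7-C9 forms and B7-H7 breaks. C9-O1 drops to a single bond. Nothing about the energy can be read off the drawing, and a sceptic wants the terms settled ahead of any number. The setting, unless another is named: electronic energy, B3LYP-D3(BJ)/def2-SVP, the gas phase, with a barrier measured from the minimum at the reactant end of the path. Bond orders are Wiberg bond orders in the IAO basis.

Where does the transition state lie? The transition state lies at 1% of the stretch of the path in which the bonds change. How far have the two drawn bonds come at that saddle point? Early or late is judged here by the bond orders: on average the two forming and breaking bonds have come 5% of their way at the transition state (early under 40%, late over 60%), which makes it early; the place on the way, in per cent of the stretch, is a second measure. How high is it? The calculation gives a barrier of 14.6 kcal/mol above the minimum at the reactant end of the path, in electronic energy at B3LYP-D3(BJ)/def2-SVP in the gas phase. A second functional gives a barrier of 13.2 kcal/mol above the minimum at the reactant end of the path, in electronic energy at ωB97M-V/def2-TZVP//B3LYP-D3(BJ)/def2-SVP in the gas phase.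

The path has a single stage. Keep an eye on H7, the atom that has to travel from B7 to C9. Where does H7 stand further along the path? The point at 49% of the stretch of the path in which the bonds change has an electronic energy at B3LYP-D3(BJ)/def2-SVP in the gas phase of 3.7 kcal/mol below the minimum at the reactant end of the path, with 1.19 Å for H7-C9 (bond order 0.64), 1.49 Å for B7-H7 (0.24). And is anything left of B7-H7 at the far edge of that stretch? The point at 100% of that stretch has an energy of -12.0 kcal/mol, with 1.12 Å for H7-C9 (bond order 0.87), 2.00 Å for B7-H7 (0.04).

The point at 100% of that stretch is not the path's end: its energy stands 23.6 kcal/mol above the minimum at the product end of the path. Over the whole step, the calculation finds a reaction energy of -35.6 kcal/mol between the minima at the two ends of the path, in electronic energy at B3LYP-D3(BJ)/def2-SVP in the gas phase.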